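At the reactant end of the path, before any bond has started to change, there are two separate molecules: the pyrone `O=c1o[cH:2][cH:7][cH:1][c:5]1Cl` and the alkyne `c1csc([C:8]#[CH:3])c1`. The reaction as drawn carries them to the bridged product `O=C1O[C@@H:2]2[CH:7]=[CH:1][C@@:5]1(Cl)[C:8](c1cccs1)=[CH:3]2`. The step drawn here, read from left to right, is a Diels-Alder reaction of a 2-pyrone with an alkyne.

The pyrone is a six-membered ring of five carbons and one oxygen. Its ring oxygen is bonded to the carbonyl carbon on one side and to C2 on the other, and a chain of four carbons runs from C2 through C7 and C1 to C5, which is bonded to the carbonyl carbon. At one end of that chain, C2 carries a hydrogen and is bonded to the ring oxygen. At the other end, C5 carries the chlorine and is bonded to the carbonyl carbon. The inner atoms C7 and C1 each carry a hydrogen. In the alkyne, C8 carries the thiophene ring, attached through the ring carbon next to sulfur, and C3 carries a hydrogen.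

Read with alternating bonds, the pyrone has double bonds at C7-C2 and C5-C1 and a single bond at C1-C7. The alkyne has its triple bond at C8-C3.

Two bonds form between the molecules. C5-C8 forms between the chlorine-bearing carbon and the carbon that holds the thiophene ring, and C2-C3 forms between the carbon bonded to the ring oxygen and the hydrogen-bearing end of the alkyne. Within the pyrone ring, C1-C7 rises to a double bond, while C5-C1 and C7-C2 each drop to a single bond. C8-C3, the triple bond of the alkyne, stands as a double bond in the product. No bond breaks in this step as drawn: the chlorine, the carbonyl group and the ring oxygen all remain in place.

In the product, C2 and C5 are the bridgeheads, linked by three bridges of two atoms each: C7 and C1, C3 and C8, and the ring oxygen with the carbonyl carbon. The thiophene ring stands on C8, which is bonded to the chlorine-bearing C5, and C3 keeps its hydrogen and is bonded to C2.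

A bond's progress is the share made of its change in Wiberg bond order from end to end of the path; the energies, electronic, in the gas phase, at B3LYP-D3(BJ)/def2-SVP, count from the complex of the two partners. The barrier comes to 21.0 kcal/mol, the reaction energy to -25.0 kcal/mol. At the saddle point C5-C8 measures 2.83 Å (bond order 0.12) and C2-C3 measures 1.94 Å (bond order 0.49). On the mean the two forming bonds have come 31% of their way at the saddle point; the 157 steps of its class computed alike show a median of 33%, eight of ten between 31% and 35%: this step lies at the lower edge of that span, within a point of its end. These steps split at their median reaction energy, -31.9 kcal/mol: the more downhill half has its saddle points at a median of 32%, the other half at 34%: in this class the bonds have come less far at the saddle points of the more downhill steps; this step is of the less downhill half. Three classes, computed alike and ordered by their median reaction energies, each with that median and, behind it, the median of how far the bonds have come at its saddle points: 3,898 steps of the kind a Diels-Alder reaction: -35.0 kcal/mol, 35%; this step's own class, 157 steps: -31.9 kcal/mol, 33%; 73 steps of the kind a selenoxide syn elimination: -6.7 kcal/mol, 46%. In this step's class the bonds have come within 2 points of the class's median in eight of ten or more of the steps: so much to allow for on a next step of the class; less far the more downhill that next step is.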